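A sceptic starts with the ring of six reacting atoms at the saddle point of this step, `N/[N:7]=[CH:6]\[CH:9]=[CH2:5].O=[CH:4]O>>N[N:7]([C:4](=O)O)/[CH:6]=[CH:9]\[CH3:5]`: H4, C4, N7, C6, C9 and C5. What do the drawn structures demand of those atoms? On the left, N7 carries an amino group and is double-bonded to C6; C6 is joined to C9, and C9 is double-bonded to the methylene end C5. The partner, `O=[CH:4]O`, holds H4 on C4, next to a carbonyl oxygen and a hydroxyl group. On the right, the former H4 sits on C5 and C4 sits on N7. So C5-H4 forms, N7-C4 forms and C4-H4 breaks. In the same step N7-C6 drops to a single bond, C6-C9 rises to a double bond and C5-C9 drops to a single bond.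

The saddle point and the minima on both sides were optimised at B3LYP-D3(BJ)/def2-SVP, and every other level named here is a single point on those structures. Two things remain open. How high is the barrier at the level of the optimisation? And how far does that number differ at other levels? What follows is electronic energy at B3LYP-D3(BJ)/def2-SVP in the gas phase wherever nothing else is named, with each barrier counted from the separated molecules. The step has a 46.6 kcal/mol barrier in electronic energy above the separated molecules at B3LYP-D3(BJ)/def2-SVP in the gas phase.

Keep the basis set and take the next name: what is the barrier then? A single point gives a 52.7 kcal/mol barrier in electronic energy above the separated molecules at B3LYP/def2-SVP//B3LYP-D3(BJ)/def2-SVP in the gas phase. Set against B3LYP-D3(BJ)/def2-SVP, B3LYP/def2-SVP//B3LYP-D3(BJ)/def2-SVP raises the barrier, counted from the separated molecules, by 6.1 kcal/mol, both in electronic energy in the gas phase.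

One level remains, with another functional and another basis set in its name, and the same question applies to it. Here, on those same geometries, the calculation comes to a 54.9 kcal/mol barrier in electronic energy above the separated molecules at M06-2X/def2-TZVP//B3LYP-D3(BJ)/def2-SVP in the gas phase. Set against B3LYP-D3(BJ)/def2-SVP, M06-2X/def2-TZVP//B3LYP-D3(BJ)/def2-SVP raises the barrier, counted from the separated molecules, by 8.3 kcal/mol, both in electronic energy in the gas phase.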